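`N[O:8][C:6](N)=O.C[CH:2]=[CH2:3]`

A ring of four atoms, C2, C3, O8 and C6, carries the bond changes at the saddle point of `N[O:8][C:6](N)=O.C[CH:2]=[CH2:3]>>C[CH:2]([C:6](N)=O)[CH2:3][O:8]N`.

Which bonds are these? On the left, O8 stands between an amino nitrogen and the carbonyl carbon C6, while C2 and C3 are the two ends of the double bond in `[CH2:3]=[CH:2]C`, with the methyl group on C2. On the right, C6 is bonded to C2 and O8 is bonded to C3. So C2-C6 forms, C3-O8 forms, C6-O8 breaks and C2-C3 drops to a single bond, all in the same step.

Where was the geometry found? The saddle point and the minima on both sides were optimised at B3LYP-D3(BJ)/def2-SVP in gas phase, and each of the other levels here is a single point on those geometries.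

How high is the step at the geometry's own level? The level is B3LYP-D3(BJ)/def2-SVP in the gas phase and the energies are given in electronic energy, unless something else is named; a barrier is counted from the separated molecules. For this saddle point the calculation finds a 53.8 kcal/mol barrier in electronic energy above the separated molecules at B3LYP-D3(BJ)/def2-SVP in the gas phase.

What does B3LYP/def2-SVP give on these geometries? This single point puts the step at a 60.1 kcal/mol barrier in electronic energy above the separated molecules at B3LYP/def2-SVP//B3LYP-D3(BJ)/def2-SVP in the gas phase.

And M06-2X/def2-TZVP? Here the step has a 63.0 kcal/mol barrier in electronic energy above the separated molecules at M06-2X/def2-TZVP//B3LYP-D3(BJ)/def2-SVP in the gas phase.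

What remains is ωB97M-V/def2-TZVP. With this level the step carries a 60.6 kcal/mol barrier in electronic energy above the separated molecules at ωB97M-V/def2-TZVP//B3LYP-D3(BJ)/def2-SVP in the gas phase.

How far does each of these single points lie from the geometry's own level? Taking them in the same order, set against B3LYP-D3(BJ)/def2-SVP, B3LYP/def2-SVP//B3LYP-D3(BJ)/def2-SVP raises the barrier, counted from the separated molecules, by 6.3 kcal/mol, both in electronic energy in the gas phase. For the next single point, set against B3LYP-D3(BJ)/def2-SVP, M06-2X/def2-TZVP//B3LYP-D3(BJ)/def2-SVP raises the barrier, counted from the separated molecules, by 9.2 kcal/mol, both in electronic energy in the gas phase. For the third, set against B3LYP-D3(BJ)/def2-SVP, ωB97M-V/def2-TZVP//B3LYP-D3(BJ)/def2-SVP raises the barrier, counted from the separated molecules, by 6.8 kcal/mol, both in electronic energy in the gas phase.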